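`C[NH+:2](C)[C:5](=C(Cl)Cl)[O-:1].[OH2:9]`

Nitrogen N2 bears two methyl groups and the proton H2, and it carries a formal positive charge. Next to it stands C5, which bears O1 with a formal negative charge and a double bond to a carbon with two chlorines. The second reactant is water. The whole change as drawn is `C[NH+:2](C)[C:5](=C(Cl)Cl)[O-:1].[OH2:9]>>C[N:2](C)[C:5](=C(Cl)Cl)[OH:1].[OH2:9]`.

The step drawn here, read from left to right, is a proton transfer step of an addition of a nitrogen nucleophile to a heterocumulene (the proton moves in the zwitterion over one relay molecule).

Which bonds change as drawn? H2-N2 breaks and H2-O9 forms; O9-H9 breaks and O1-H9 forms. N2 and O1 are both joined to C5, so the two atoms that trade protons with O9 are separated by one carbon. Oxygen O9 receives one proton and gives up another. Both formal charges are gone in the product as drawn.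

How high is the barrier on the way there? For the energies below, unless the sentence names something else, read every energy as electronic energy at ωB97M-V/def2-TZVP on geometries from B3LYP-D3(BJ)/ma-def2-SVP (with p functions on hydrogen) in a conductor-like polarizable continuum model of water and every barrier as measured from the separated molecules; the geometries were optimised in that medium too. The step has an 8.1 kcal/mol barrier at ωB97M-V/def2-TZVP//B3LYP-D3(BJ)/ma-def2-SVP (with p functions on hydrogen) in a conductor-like polarizable continuum model of water, in electronic energy, above the separated molecules.

From where else can the count start? The two molecules form a complex at the reactant end of the path, and that minimum is a starting point of its own. Counted from there, the same saddle point has an 11.2 kcal/mol barrier at ωB97M-V/def2-TZVP//B3LYP-D3(BJ)/ma-def2-SVP (with p functions on hydrogen) in a conductor-like polarizable continuum model of water, in electronic energy, above the complex of the two partners.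

How far apart do the two starting points lie?

Counted from the complex of the two partners the barrier in electronic energy at B3LYP-D3(BJ)/ma-def2-SVP (with p functions on hydrogen) in a conductor-like polarizable continuum model of water is 3.8 kcal/mol higher than counted from the separated molecules. Keep basis-set superposition in mind: with a double-zeta basis, partners that sit close use each other's basis functions, so the complex and the saddle point both come out a few kcal/mol too low relative to the separated molecules.

What do other levels make of this saddle point?

Level after level on the same structures (the saddle point and the minima on both sides, from B3LYP-D3(BJ)/ma-def2-SVP (with p functions on hydrogen)), the barrier in electronic energy above the separated molecules in a conductor-like polarizable continuum model of water reads 6.8 kcal/mol at B3LYP-D3(BJ)/ma-def2-SVP (with p functions on hydrogen), 7.6 kcal/mol at B3LYP-D3(BJ)/def2-TZVP, 7.0 kcal/mol at M06-2X/def2-TZVP and 8.1 kcal/mol at ωB97M-V/def2-TZVP.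

Where does the step lead? The products are `C[N:2](C)[C:5]([OH:1])=C(Cl)Cl`, with the former H9 on O1, and water, which now holds H2. The path ends on a -1.2 kcal/mol reaction energy at B3LYP-D3(BJ)/ma-def2-SVP (with p functions on hydrogen) in a conductor-like polarizable continuum model of water, in electronic energy, between the minima at the two ends of the path. The step also shows a -2.4 kcal/mol reaction energy at ωB97M-V/def2-TZVP//B3LYP-D3(BJ)/ma-def2-SVP (with p functions on hydrogen) in a conductor-like polarizable continuum model of water, in electronic energy, between the minima at the two ends of the path.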